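Look at `CN(C)C(=O)C[CH2:4][N+:8]#[C-:6]>>CN(C)C(=O)C[CH2:4][C:6]#[N:8]` and name the bonds at stake: C4-C6 has to be made, and C4-N8 has to be broken. As drawn, from left to right, this step is a rearrangement of an isocyanide to a nitrile.

What is the reactant? It is a short open chain. At one end stands a dimethylamide group: a carbonyl carbon that carries a nitrogen with two methyl groups. From that carbonyl carbon the chain runs through an unlabelled methylene to a second methylene, C4. What does C4 bear? It has two hydrogens, the unlabelled methylene and N8.

Now look at the other end of the chain. N8 is the inner atom of the isocyano group. It bears a formal positive charge and is joined by a triple bond to C6, the terminal carbon, which bears a formal negative charge. The two formal charges cancel, so the molecule as a whole is neutral. C6 has N8 as its one neighbour in the reactant, and N8 stands between C4 and C6.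

How many bonds change? Two: one forms and one breaks. The triple bond between C6 and N8 is drawn on both sides of the arrow, and the dimethylamide group and the unlabelled methylene are drawn alike on both sides as well.

And what is new in the product? C4 now bears C6 through the new bond, and N8 is the terminal atom of a cyano group, with no formal charge on C6 or N8.

Geometries from B3LYP-D3(BJ)/def2-SVP; on them electronic energies in the gas phase, barriers from the reactant at its lowest located minimum. From B3LYP-D3(BJ)/def2-SVP to ωB97M-V/def2-TZVP this step's barrier goes from 43.7 kcal/mol to 37.9 kcal/mol: by -5.8 kcal/mol. In its class, 192 steps computed alike, the same change comes to -5.0 kcal/mol in the median and to between -5.7 kcal/mol and -4.8 kcal/mol in eight of ten: this step lies under the lower end of that span. For a next step of this class computed alike: add the class's median to the barrier at B3LYP-D3(BJ)/def2-SVP and allow for 0.7 kcal/mol: so near the sum came to the barrier at ωB97M-V/def2-TZVP in eight of ten or more of these steps. For this step the sum is 38.7 kcal/mol and the barrier at ωB97M-V/def2-TZVP 37.9 kcal/mol: 0.8 kcal/mol apart, outside the allowance.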